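Student: When these two molecules close up into a ring, what does the path from one end to the other look like?

Let us begin at the reactant end, where every bond is still as drawn. One partner is `CC/[CH:3]=[N+:4](/C)[O-:1]`. In it C3 carries an ethyl group and is double-bonded to N4, N4 carries a methyl group and a formal positive charge, and O1 sits on N4 with a formal negative charge. The other partner is `C[C:5]([N+](=O)[O-])=[CH2:7]`. Here C5 carries a methyl group and a nitro group and is double-bonded to the methylene end C7.

The product is `CC[C@@H:3]1[N:4](C)[O:1][CH2:7][C@:5]1(C)[N+](=O)[O-]`, a ring made of O1, N4, C3, C5 and C7. Read the two ends against each other and the list of changes writes itself. C3-C5 forms. O1-C7 forms. C3-N4 drops to a single bond, and C5-C7 drops to a single bond. The formal charges on N4 and O1 are gone in the product. The reacting atoms form a ring of five atoms at the transition state, and the arrangement studied is the exo one.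

That leaves things the drawings cannot tell us. Where along the path does the transition state lie? How high is the barrier? How long are the two new bonds at a given point, and how much bond is in them?

Two conventions are needed for the walk. For energies, the level is B3LYP-D3(BJ)/def2-SVP in the gas phase and the energies are given in electronic energy, unless something else is named; a barrier is counted from the complex of the two partners. For the bonds, the bond orders are of Wiberg's kind, in the IAO basis.

Now look near the start of the stretch, at the two gaps that have to close, the one between C3 and C5 and the one between O1 and C7. 4% into the stretch of the path in which the bonds change, the electronic energy at B3LYP-D3(BJ)/def2-SVP in the gas phase stands at 4.5 kcal/mol above the complex of the two partners; C3-C5 is 2.85 Å long (bond order 0.04), O1-C7 is 2.39 Å long (0.11).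

As for the overall form, the path runs in one stage. Where is the top? In the calculation, the transition state comes at 52% of the stretch of the path in which the bonds change, and judged by how far the bond changes have come, the transition state is central. For each new bond one can also ask where it reaches the midpoint of its own change. The computed answer is that C3-C5 is half changed at 65% of the stretch of the path in which the bonds change, while O1-C7 is half changed at 51% of that stretch.

How high is that top? The path's own level yields a barrier of 14.6 kcal/mol in electronic energy above the complex of the two partners at B3LYP-D3(BJ)/def2-SVP in the gas phase. A second energy evaluated on the same geometries comes out as a barrier of 17.5 kcal/mol in electronic energy above the complex of the two partners at ωB97M-V/def2-TZVP//B3LYP-D3(BJ)/def2-SVP in the gas phase.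

Past the top, look once more at the same two contacts, and at what the energy has become on the product side. 74% into the stretch of the path in which the bonds change, the electronic energy at B3LYP-D3(BJ)/def2-SVP in the gas phase stands at 7.2 kcal/mol above the complex of the two partners; C3-C5 is 2.08 Å long (bond order 0.58), O1-C7 is 1.62 Å long (0.79).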